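How high is the barrier that holds this piperidine ring in its chair?

`CC(=O)NC[C@H]1CN(c2cc(F)c([N:6]3[CH2:1][CH2:2][C:4]([OH:3])([CH3:8])[CH2:5][CH2:7]3)c(F)c2)C(=O)O1`

A benzene ring links the two ends of the drawing: at one end it carries the nitrogen of an oxazolidinone ring with an acetamidomethyl arm, and at the other it carries N6, flanked by two fluorines on the neighbouring ring carbons. No bond forms or breaks: this is a piperidine ring leaving its chair. The moving part runs C7-C5-C4-C2-C1-N6, and the bond from N6 to C7 completes the ring, with the hydroxyl oxygen O3 and the methyl carbon C8 both attached to C4. The neural network potential OrbMol v2 supplied both energies and geometries. C8 on C4 is equatorial and O3 on C4 is axial in the starting chair. Whether this chair is the lower of the two was not computed.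

The forecaster began from the all-carbon parent ring, mistakenly taking its barrier and its twist-boat energy to arise wholly from torsional strain and eclipsing, when the barrier also includes angle strain and the twist-boat some steric strain. Replacing one carbon with N6 seemed to help a little, for although the carbon–nitrogen bonds are shorter, the nitrogen carries no axial hydrogen and its torsions are softer. The two ortho fluorines, it reasoned, turn the aryl ring partly out of conjugation, leaving N6 somewhat pyramidal yet flexible enough to flatten and absorb strain at the saddle point. At C4 it judged O3 small enough to pay only modest repulsion against the axial hydrogens on C1 and C7, and it thought the geminal pair would cost little extra in the twist-boat, where those contacts partly ease. It allowed that the hydroxyl hydrogen might lean across the ring toward the lone pair of N6, though it rated this stabilisation as weak, given a poor acceptor and imperfect geometry. The distant oxazolidinone and acetamide side chain it set aside as a spectator. It settled on a barrier slightly below the parent's and a twist-boat lying somewhat nearer its chair than the parent's does.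

The potential aims to copy ωB97M-V/def2-TZVPD. A chair lies at the start and a twist-boat at the end. Counting starts at the starting minimum, with gas-phase electronic energy, where nothing else is named. The climb passes through a saddle point 11.2 kcal/mol above the start in electronic energy. A single starting conformer underlies the barrier. On the barrier in electronic energy the forecaster gave 9.5 kcal/mol, which is 1.7 kcal/mol too low. The angle sum at N6 goes from about 345° in the chair to 349° at the transition state and to about 360° in the twist-boat. The total pucker of the ring goes from 0.57 Å in the chair to 0.58 Å in the transition state and to 0.77 Å in the twist-boat. The end lies 5.7 kcal/mol above the start in electronic energy. For the end minus the start in electronic energy the forecast came to 4.6 kcal/mol, 1.1 kcal/mol too low. The profile also holds a return barrier of 5.5 kcal/mol in electronic energy. The thermal treatment gives a free energy barrier of 11.2 kcal/mol at 298 K (Grimme's treatment of low modes). In free energy at 298 K the end lies at 5.3 kcal/mol against the start. This is the first leg of a ring inversion; the way on to the other chair was not computed.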